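`C[C@@H]1[C@@H]([Si](C)(C)C)[C@@H:2]2[CH:9]=[N:7][C@H:5]1[N:3]=[N:1]2>>C[C@@H]1[C@@H]([Si](C)(C)C)[CH:2]=[CH:9][N:7]=[CH:5]1.[N:1]#[N:3]`

`C[C@@H]1[C@@H](C=O)[C@@H:2]2[CH:9]=[N:7][C@H:5]1[N:3]=[N:1]2>>C[C@@H]1[C@@H](C=O)[CH:2]=[CH:9][N:7]=[CH:5]1.[N:1]#[N:3]`

The two reactions drawn here belong to one class: read from left to right, each is a retro-Diels-Alder loss of dinitrogen from the bridged adduct of an azine and an alkene or allene.

The trimethylsilyl member and the formyl member share one bicyclic skeleton, in which the bridgehead carbons C2 and C5 are joined by three bridges of two atoms each. One bridge is the N1-N3 double bond, with N1 on C2 and N3 on C5. The second is the N7-C9 double bond, with C9 on C2 and N7 on C5. The third is a pair of saturated carbons that carry no labels. Each ring of this skeleton has six members. In both reactions the C2-N1 and N3-C5 bonds break, and no bond forms between atoms that were apart. N1-N3 rises to a triple bond, C2-C9 and C5-N7 each rise to a double bond, and N7-C9 drops to a single bond. The one group that is changed sits on the saturated carbon bonded to C2: a trimethylsilyl group in the trimethylsilyl member, a formyl group in the formyl member. Its carbon is therefore next to C2, an atom that loses a bond. The saturated carbon bonded to C5 bears a methyl group in both. The products of each member are dinitrogen, made of N1 and N3, and a six-membered ring with N7 as its one nitrogen, still bearing the methyl group and the changed group on its two saturated carbons.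

Every barrier below is an electronic energy in the gas phase; at 1.0 kcal/mol or less a gap counts as too close to call; the zero of both barriers is the reactant at its lowest located minimum; both levels use one set of geometries, optimised at B3LYP-D3(BJ)/def2-SVP.

The trimethylsilyl member comes to a barrier of 9.4 kcal/mol at B3LYP-D3(BJ)/def2-SVP, the formyl member to one of 7.4 kcal/mol; the gap is 2.0 kcal/mol, and the lower barrier is the formyl member's.

The barriers at B3LYP-D3(BJ)/def2-TZVP are 7.9 kcal/mol for the trimethylsilyl member and 6.1 kcal/mol for the formyl member: the formyl member has the lower barrier, by 1.8 kcal/mol.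

Between B3LYP-D3(BJ)/def2-SVP and B3LYP-D3(BJ)/def2-TZVP the two barriers move by -1.5 kcal/mol (the trimethylsilyl member) and -1.3 kcal/mol (the formyl member); the gap between the two, counted as the formyl member's barrier less the trimethylsilyl member's, changes from -2.0 kcal/mol to -1.8 kcal/mol, by 0.2 kcal/mol.

Over 416 counted pairs, made of 385 reactions of this class, the same change of level moves a barrier by 1.3 kcal/mol in the median and a pair's gap by 0.1 kcal/mol, sizes without sign; eight of ten gaps move by 0.3 kcal/mol or less; where the gap is called at B3LYP-D3(BJ)/def2-SVP, in 71 pairs, the order holds at B3LYP-D3(BJ)/def2-TZVP in 55, turns in none and is too close to call in 16; this pair is among those counted.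

Turning to a further pair of the class, take the gap at B3LYP-D3(BJ)/def2-SVP as the estimate of the gap at B3LYP-D3(BJ)/def2-TZVP, usually to within 0.3 kcal/mol; against a gap's 0.1 kcal/mol, a barrier's own median move is 1.3 kcal/mol: twice as much or more; these numbers leave aside how near either level comes to the truth.

This pair's own move of the gap, 0.2 kcal/mol, lies within the 0.3 kcal/mol that covers eight cases of ten; the formyl member has the lower barrier at B3LYP-D3(BJ)/def2-SVP and at B3LYP-D3(BJ)/def2-TZVP alike: the order holds.

How often such an estimate holds was counted on some computed cases of the class; for further cases it may hold less often.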